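`C[n:4]1[n:9][n:8][c:1](-c2ccc(-c3cccc(Cl)c3)cc2)[n:6]1`

Let us look at what sits on the ring before anything moves. We have a five-membered ring of four nitrogens and one carbon. A methyl group sits on N4, N6 lies between N4 and C1, and C1 carries a biaryl group whose outer ring bears a chlorine. Here is the whole step: `C[n:4]1[n:9][n:8][c:1](-c2ccc(-c3cccc(Cl)c3)cc2)[n:6]1>>C[N-:4][N+:6]#[C:1]c1ccc(-c2cccc(Cl)c2)cc1.[N:9]#[N:8]`.

The step drawn here, read from left to right, is a loss of dinitrogen from a 2,5-disubstituted tetrazole to a nitrile imine.

Reading across the arrow, two bonds break, C1-N8 and N4-N9. N8 and N9 leave as dinitrogen, and N4, N6 and C1 remain as an open chain carrying the methyl group and the biaryl group.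

What should this cost? The forecaster reasoned that the step would have to pay for opening the ring before the triple bond of dinitrogen had formed. It reasoned that conjugation with the aryl group on C1 would lower the barrier somewhat. The forecaster expected the exchange to be uphill in electronic energy, and it reasoned that the new triple bond would recover a large part of the cost. It also expected the aryl conjugation to keep that cost from being worse.

Before the first energy goes on the board, we agree on terms: unless something else is named, an energy here is an electronic energy at ωB97M-V/def2-TZVP on geometries from B3LYP-D3(BJ)/def2-SVP in the gas phase, and a barrier is counted from the reactant at its lowest located minimum. The calculation gives a barrier of 52.1 kcal/mol in electronic energy above the reactant at its lowest located minimum at ωB97M-V/def2-TZVP//B3LYP-D3(BJ)/def2-SVP in the gas phase. The blind forecast of 41.0 kcal/mol for the barrier in electronic energy above the reactant at its lowest located minimum at ωB97M-V/def2-TZVP//B3LYP-D3(BJ)/def2-SVP in the gas phase lies 11.1 kcal/mol under the calculated value.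

Now we walk through the kinds of energy. Adding the vibrational ground state, we write a barrier of 48.2 kcal/mol in electronic energy with zero-point energy above the reactant at its lowest located minimum at ωB97M-V/def2-TZVP//B3LYP-D3(BJ)/def2-SVP in the gas phase. Enthalpy comes in as a barrier of 48.9 kcal/mol in enthalpy above the reactant at its lowest located minimum at ωB97M-V/def2-TZVP//B3LYP-D3(BJ)/def2-SVP in the gas phase.

The free energy of activation is the difference in free energy between the saddle point and the reactant, the quantity that enters the rate of the step. We first write a barrier of 47.3 kcal/mol in free energy (harmonic, 1 atm) above the reactant at its lowest located minimum at ωB97M-V/def2-TZVP//B3LYP-D3(BJ)/def2-SVP in the gas phase. Treating the low modes differently, we have a barrier of 47.5 kcal/mol in free energy (low modes after Grimme, 1 atm) above the reactant at its lowest located minimum at ωB97M-V/def2-TZVP//B3LYP-D3(BJ)/def2-SVP in the gas phase. A change of standard state brings us to a barrier of 47.3 kcal/mol in free energy (harmonic, 1 M) above the reactant at its lowest located minimum at ωB97M-V/def2-TZVP//B3LYP-D3(BJ)/def2-SVP in the gas phase. With both changes in place, the board carries a barrier of 47.5 kcal/mol in free energy (low modes after Grimme, 1 M) above the reactant at its lowest located minimum at ωB97M-V/def2-TZVP//B3LYP-D3(BJ)/def2-SVP in the gas phase.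

Next comes the method. Keeping the structures of the saddle point and of the minima on both sides as B3LYP-D3(BJ)/def2-SVP gave them, the barrier in electronic energy above the reactant at its lowest located minimum in the gas phase is 44.1 kcal/mol at B3LYP-D3(BJ)/def2-SVP, 43.0 kcal/mol at B3LYP/6-31G(d), 40.5 kcal/mol at B3LYP-D3(BJ)/def2-TZVP and 52.1 kcal/mol at ωB97M-V/def2-TZVP. Taking the first of these as our reference, going from B3LYP-D3(BJ)/def2-SVP to B3LYP/6-31G(d)//B3LYP-D3(BJ)/def2-SVP, in electronic energy in the gas phase, lowers the barrier, counted from the reactant at its lowest located minimum, by 1.1 kcal/mol. Against that same reference, going from B3LYP-D3(BJ)/def2-SVP to B3LYP-D3(BJ)/def2-TZVP//B3LYP-D3(BJ)/def2-SVP, in electronic energy in the gas phase, lowers the barrier, counted from the reactant at its lowest located minimum, by 3.6 kcal/mol.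

Last, we surround the molecule with a continuum. Going from the gas phase to a conductor-like polarizable continuum model of acetonitrile at B3LYP-D3(BJ)/def2-SVP, in electronic energy, raises the barrier, counted from the reactant at its lowest located minimum, by 3.2 kcal/mol. With the second model of that solvent, going from the gas phase to the SMD (solvation model based on density) continuum model of acetonitrile at B3LYP-D3(BJ)/def2-SVP, in electronic energy, raises the barrier, counted from the reactant at its lowest located minimum, by 4.4 kcal/mol. We then switch solvents: going from the gas phase to a conductor-like polarizable continuum model of toluene at B3LYP-D3(BJ)/def2-SVP, in electronic energy, raises the barrier, counted from the reactant at its lowest located minimum, by 1.8 kcal/mol. In that solvent's second model, going from the gas phase to the SMD (solvation model based on density) continuum model of toluene at B3LYP-D3(BJ)/def2-SVP, in electronic energy, raises the barrier, counted from the reactant at its lowest located minimum, by 2.7 kcal/mol.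

Where does the step lead? The path ends with a reaction energy in electronic energy between the minima at the two ends of the path at ωB97M-V/def2-TZVP//B3LYP-D3(BJ)/def2-SVP in the gas phase that comes to 28.5 kcal/mol. The geometry's own method has a reaction energy in electronic energy between the minima at the two ends of the path at B3LYP-D3(BJ)/def2-SVP in the gas phase that comes to 25.6 kcal/mol. We also have a reaction energy in electronic energy between the separate, relaxed molecules of the two sides at ωB97M-V/def2-TZVP//B3LYP-D3(BJ)/def2-SVP in the gas phase that comes to 30.4 kcal/mol. The blind forecast of 21.0 kcal/mol for the reaction energy in electronic energy between the separate, relaxed molecules of the two sides at ωB97M-V/def2-TZVP//B3LYP-D3(BJ)/def2-SVP in the gas phase lies 9.4 kcal/mol under the calculated value.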